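The question: which bonds change in the step drawn here, and how does this step stand among the others of its class? In `Cc1ccc([N+:3]([CH-:6][C:9](C)=[CH2:4])=[CH2:1])cc1>>Cc1ccc([N:3]2[CH:6]=[C:9](C)[CH2:4][CH2:1]2)cc1`, N3 carries a para-methylphenyl ring and two carbon neighbours: C1, a methylene end joined to it by a double bond, and C6, which bears one hydrogen. Next to C6 stands C9, with a methyl group and a double bond to C4, the second methylene end. As drawn, from left to right, this step is a 1,5-electrocyclisation of a C-vinyl azomethine ylide. On the reactant side, N3 bears the formal positive charge and C6 the formal negative one, on neighbouring atoms. C1 and C4 are the two ends of the open chain C1, N3, C6, C9, C4, and no bond joins them. The product has no formal charge on any atom, and it contains a five-membered ring built from those same five atoms. The one new bond is C1-C4, which closes that ring between the two methylene ends. No link between two atoms is lost. N3-C1 drops to a single bond, and C9-C4 drops to a single bond. C6-C9 rises to a double bond. In the product, that double bond has the ring nitrogen at its C6 end and the methyl group at its C9 end. One set of geometries, optimised at B3LYP-D3(BJ)/def2-SVP, serves both levels; all energies are electronic energies in the gas phase; by reaction energy is meant the difference between the reactant and the product, each at its lowest located minimum. This step's reaction energy is -44.6 kcal/mol at B3LYP-D3(BJ)/def2-SVP and -48.3 kcal/mol at ωB97M-V/def2-TZVP: the reaction energy shifts by -3.7 kcal/mol. For this class (124 counted steps), shifts run from -8.1 kcal/mol to -3.9 kcal/mol in eight cases of ten, with a median of -6.4 kcal/mol; this step, one of those counted, lies over that span. On a further step of the class, the reaction energy at ωB97M-V/def2-TZVP is estimated as the one at B3LYP-D3(BJ)/def2-SVP less 6.4 kcal/mol, with a margin of 2.5 kcal/mol, as far as that span reaches from the median; what the margin covers is the shift's spread among the counted steps, not the error of either level. On this step: -44.6 kcal/mol less 6.4 kcal/mol gives -51.0 kcal/mol; at ωB97M-V/def2-TZVP the calculation gives -48.3 kcal/mol; the two values lie 2.7 kcal/mol apart, outside the margin.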